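`CC(C)(c1ccccc1F)[C:5]#[CH:3].Cl[B:9](Cl)[Cl:1]>>CC(C)(c1ccccc1F)/[C:5](=[CH:3]/[B:9](Cl)Cl)[Cl:1]`

`CC(C)(OC(F)(F)F)[C:5]#[CH:3].Cl[B:9](Cl)[Cl:1]>>CC(C)(OC(F)(F)F)/[C:5](=[CH:3]/[B:9](Cl)Cl)[Cl:1]`

One class holds both reactions shown: taken from left to right as drawn, either one is a haloboration of an alkyne, boron and the halogen adding to one side over four centres.

The single change between the two structures is one group: the 2-fluorophenyl member carries a 2-fluorophenyl group at the place where the trifluoromethoxy member carries a trifluoromethoxy group. The left-hand side of each reaction has two molecules: a terminal alkyne, with a triple bond between C3 and C5 and a hydrogen on C3, and boron trichloride, in which B9 bears three chlorine atoms, Cl1 among them. The right-hand side of each reaction has one molecule, an alkene with a dichloroboryl group on C3 and a chlorine atom on C5. Two bonds are new on the right-hand side, C3-B9 and C5-Cl1, and B9-Cl1 is lost. C3-C5 is a triple bond on the left-hand side and a double bond on the right-hand side. The changed group stands on neither C3 nor C5. On both sides, C5 is bonded to a saturated carbon that also bears two methyl groups, and the changed group is attached to this carbon, one atom further off from C5. The 2-fluorophenyl group is attached through a ring carbon, with fluorine on the adjacent ring carbon; the trifluoromethoxy group is attached through its oxygen.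

Lower means more negative or less positive, and a lower member is named only where the two differ by more than 1.0 kcal/mol; the four reaction energies are computed at B3LYP-D3(BJ)/def2-SVP for the gas phase; structures are not part of the comparison: reactants and products are those of B3LYP-D3(BJ)/def2-SVP, and so are the harmonic frequencies; right-hand side less left-hand side, taken between the separate, relaxed molecules of the two sides: that is either member's reaction energy; the conditions behind a free energy are an ideal gas at 1 atm for each molecule, and 298.15 K; both reactions join two molecules into one; the entropy lost with the free motion of two molecules enters only the free energy, with a plus sign.

In electronic energy, -23.4 kcal/mol is computed as the reaction energy of the 2-fluorophenyl member, -24.4 kcal/mol as that of the trifluoromethoxy member; the two differ by 1.0 kcal/mol: too close to call.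

For the reaction energy in free energy the calculation returns -9.2 kcal/mol for the 2-fluorophenyl member and -10.4 kcal/mol for the trifluoromethoxy member; the two differ by 1.2 kcal/mol, with the trifluoromethoxy member the lower.

Subtracting the 2-fluorophenyl member's reaction energy from the trifluoromethoxy member's gives the energy of a formal exchange: the trifluoromethoxy member's reaction forwards, the 2-fluorophenyl member's backwards.

On going from electronic energy to free energy the reaction energy of the 2-fluorophenyl member shifts by +14.2 kcal/mol, the one of the trifluoromethoxy member by +14.0 kcal/mol; with its sign, the difference is -1.0 kcal/mol before and -1.2 kcal/mol after the change, 0.2 kcal/mol apart.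

From 61 reactions of this class 52 pairs were formed and counted: one reaction energy shifts by 14.0 kcal/mol and a pair's difference by 0.4 kcal/mol (median sizes); in eight pairs out of ten the difference changes by 0.8 kcal/mol at most; a lower member can be named in electronic energy in 28 pairs: in free energy the same member is lower in 25, the other in none, and the call is too close in 3; this pair is one of the pairs counted for the class.

If a further pair from the class is to be judged, the difference in free energy can be put equal to the one in electronic energy, a rule that is off by 0.8 kcal/mol or less eight times out of ten; of the 28 ranked pairs the ranking survives in 25; one reaction energy alone shifts by 14.0 kcal/mol in the median, at least double the 0.4 kcal/mol of a difference; the accuracy of the harmonic treatment is not what these counts test.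

Held against that rule, this pair's difference changes by 0.2 kcal/mol, within the rule's 0.8 kcal/mol; and a ranking is possible in free energy (the trifluoromethoxy member lower) but not in electronic energy.

How often such an estimate holds was counted on some computed cases of the class; for further cases it may hold less often.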